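`C[N+:8](C)([O-:5])[CH2:2]/[CH:3]=[CH:4]/CC#N`

The nitrogen N8 of the reactant carries two methyl groups, the oxygen O5 and the methylene carbon C2, and it bears a formal positive charge against a formal negative charge on O5; C2 is bonded to C3, a trans double bond joins C3 to C4, and C4 bears a hydrogen and a cyanomethyl group: `C[N+:8](C)([O-:5])[CH2:2]/[CH:3]=[CH:4]/CC#N>>C[N:8](C)[O:5][C@@H:4](CC#N)[CH:3]=[CH2:2]`. As drawn, from left to right, this step is a [2,3]-Meisenheimer rearrangement of an allylic amine oxide. The C4-O5 bond forms between the oxygen and the alkene carbon that bears the cyanomethyl group. In the same step the C2-N8 bond breaks, which separates the methylene carbon from the nitrogen. C4-C3 drops to a single bond and C3-C2 rises to a double bond, and the former methylene carbon C2 becomes the terminal carbon of a vinyl group on C4. The product is a neutral molecule in which O5 links N8 to C4. C4 is now a stereocentre, drawn in one configuration, with a hydrogen, the cyanomethyl group, the vinyl group and O5 as its four substituents. Barriers are heights above the reactant at its lowest located minimum; every barrier here is an electronic energy at B3LYP-D3(BJ)/def2-SVP; the geometries are those optimised in the gas phase, and a solvent model enters by single-point energies on them. This step's barrier is 9.6 kcal/mol in the gas phase and 12.1 kcal/mol in a conductor-like polarizable continuum model of toluene: the change of medium shifts the barrier by +2.5 kcal/mol. In the class as counted, 91 steps, the shift of the barrier has +2.4 kcal/mol as its median and +1.1 kcal/mol to +3.1 kcal/mol as the span of eight in ten; this step, itself not counted, lies within that span. Where a further step of this class comes in, add 2.4 kcal/mol to its barrier in the gas phase to estimate the one in the conductor-like model of toluene, the margin being 1.3 kcal/mol (so far does the span reach from its median); the margin is on the shift alone, not on how true the continuum model is; the margin of this class is larger than half of its median shift (1.3 kcal/mol against 2.4 kcal/mol): in eight of ten counted steps the barrier shifts the same way, by +1.1 kcal/mol at one end and +3.1 kcal/mol at the other, so the class gives the direction and not the size. This step's barrier by the rule is 9.6 kcal/mol plus 2.4 kcal/mol, which is 12.0 kcal/mol, beside 12.1 kcal/mol computed in the conductor-like model of toluene; the gap, 0.1 kcal/mol, lies inside the margin; had nothing been added, 2.5 kcal/mol would lie between the two. This step's gas-phase barrier is better taken from ωB97M-V/def2-TZVP, which on the same geometries gives 19.8 kcal/mol.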